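`[H]/N=[C:6](/C)[CH:7](N)[CH:4](O)[OH:8]>>N/[CH:7]=[CH:4]/O.[H]/N=[C:6](/C)[OH:8]`

Of the bonds that form or break in this drawing, has the bond between the diol carbon and the hydroxyl oxygen that leaves it come furthest at the transition state?

The starting molecule is a chain: an imine carbon with a methyl group, then a carbon with an amino group, then a carbon with two hydroxyl groups. It splits into an amino enol, `N/[CH:7]=[CH:4]/O`, and an imidic acid, `[H]/N=[C:6](/C)[OH:8]`. C6-O8 forms, while C7-C6 and C4-O8 break. The reacting atoms close a ring of four atoms at the transition state. As for the two fragments, at the product end of the path the product molecules lie side by side in one complex.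

Reactant end of the path, transition state, product end: in that order, the Wiberg orders (IAO basis, at B3LYP-D3(BJ)/def2-SVP) of the bonds that change: C6-O8 0.01, 0.64, 1.08; C7-C6 0.95, 0.67, 0.00; C4-O8 1.00, 0.32, 0.00; C4-C7 0.94, 1.14, 1.76.

C4 is the carbon with the two hydroxyl groups, O8 is the hydroxyl oxygen that leaves it, and C7 is the carbon with the amino group, joined to the imine carbon C6; at the transition state C4-O8, which breaks, has gone through 68% of its change in bond order, the most among the bonds that form or break, and C7-C6, which breaks, through 30%, the least.

The transition state has a single imaginary frequency of 623i cm-1; of the stretching of the three forming and breaking bonds in that mode C4-O8 makes up the largest share, 40%.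

The IAO charges on the labelled atoms, at B3LYP-D3(BJ)/def2-SVP, in e, again at the reactant end of the path, the transition state and the product end: C6 0.17, 0.32, 0.38; C7 -0.05, -0.10, -0.06; C4 0.29, 0.25, -0.05; O8 -0.53, -0.57, -0.46.

C6 is the imine carbon, with the methyl group and the imine nitrogen beside it, and it is the atom that receives the hydroxyl oxygen; on the way to the transition state C6 has become more positive by 0.15 e: the largest such shift among the labelled atoms.

Of the whole shift in charge on the labelled atoms the larger part lies after the transition state.

Reactant end of the path, transition state, product end: in that order, the sum of the Wiberg orders of the changing bonds that end at one atom: C6 (C6-O8 and C7-C6): 0.96, 1.31, 1.08, the transition state's the highest of the three.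

For this transfer of a hydroxyl group with cleavage of the carbon chain, the calculation gives a barrier of 74.5 kcal/mol in electronic energy above the minimum at the reactant end of the path at ωB97M-V/def2-TZVP//B3LYP-D3(BJ)/def2-SVP in the gas phase.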